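Which bonds have to be made and broken in `O=[C:5]([CH:4]=[N+:9]=[N-:8])[CH2:7]Cc1cccc(F)c1>>[N:8]#[N:9].O=[C:5]=[CH:4][CH2:7]Cc1cccc(F)c1`?

As drawn, from left to right, this step is a Wolff rearrangement.

Three bonds are made or broken: C7-C4 forms, C7-C5 breaks and C4-N9 breaks. Two further bonds keep their atoms and change in order: C5-C4 rises to a double bond, and N9-N8 rises to a triple bond.

Now the starting molecule, which is a diazo ketone. C5 is the carbonyl carbon. It carries the oxygen by a double bond and has two carbon neighbours, C4 and C7. C4 is the diazo carbon: it bears one hydrogen, has a single bond to C5 and, as drawn, a double bond to N9. N9 carries a formal positive charge, and N8, the end of the chain, carries a formal negative charge. C7 is a methylene carbon with two hydrogens. Its remaining bond joins it to a second methylene carbon, and that carbon is attached to a benzene ring of six carbons. The ring bears one fluorine, meta to the chain.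

The second methylene group, the ring, the fluorine and the carbonyl oxygen stand outside the list of changing bonds, and the chain stays attached to C7. Each hydrogen stays on its carbon: C4 keeps one and C7 keeps two.

One molecule stands on the left and two on the right. One of the two is dinitrogen, with N8 and N9 uncharged as drawn. The other is a ketene: C5 now has the oxygen and C4 as its two neighbours, with a double bond to each, and C4 bears C7 and its hydrogen in place of N9.

B3LYP-D3(BJ)/def2-SVP, gas phase, for energies, geometries and harmonic frequencies alike; in this class one molecule passes through the saddle point, and both barriers count from the reactant at its lowest located minimum.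

The energy that vibrations keep at absolute zero, the zero-point energy, differs between starting point and saddle point: that difference is added.

43.4 kcal/mol in electronic energy, 39.7 kcal/mol with zero-point energy: a correction of -3.7 kcal/mol.

Over 104 counted reactions of the class: a median of -3.6 kcal/mol, -3.9 kcal/mol to -3.3 kcal/mol for four in five.

For a further reaction of the class: its electronic barrier less 3.6 kcal/mol, margin 0.3 kcal/mol: enough in at least four of five counted reactions.

43.4 kcal/mol less 3.6 kcal/mol leaves 39.8 kcal/mol; computed: 39.7 kcal/mol; the gap, 0.1 kcal/mol, lies inside the margin. This step's electronic barrier is better taken from ωB97M-V/def2-TZVP, which on the same geometries gives 32.9 kcal/mol.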